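Two groups stand on the reacting atoms of the reaction `N[CH:2]=[CH2:1].C=[C:8]=[CH:7][CH2:6]O>>C=[C:8](/[CH:7]=[CH:6]\O)[CH:2](N)[CH3:1]`: an amino group on C2 and a hydroxyl group on C6. The steps classed with this one are steps that start from two molecules, taken from a public data set and computed anew; they share one pattern of bonds with it: a carbon-carbon bond forms, a carbon-hydrogen bond forms, a carbon-hydrogen bond breaks, a carbon-carbon single bond becomes a double bond and two carbon-carbon double bonds become single bonds. For the class it counts which bonds change and which of them share an atom, nothing else in the molecules; no member has more than 10 non-hydrogen atoms. Vinylamine carries its amino group on C2, and C2 is doubly bonded to C1, a methylene end with no substituent. The other molecule is an allene: a terminal methylene group is doubly bonded to C8, the middle carbon, which bears no hydrogen and is doubly bonded to C7. C7 bears one hydrogen and a single bond to C6. Beside the hydroxyl group, C6 holds two hydrogens, one of them H6. The C6-H6 bond breaks and the C1-H6 bond forms, carrying H6 from the allene partner to the methylene end of vinylamine. The C2-C8 bond forms and joins the two molecules. C2-C1 drops to a single bond, C8-C7 drops to a single bond, and C6-C7 rises to a double bond. At the saddle point, C1, C2, C8, C7, C6 and H6 make up a ring of six atoms. New in the product are a methyl group at C1 and an enol unit, with the hydroxyl group on C6 drawn cis to C8 across the C6-C7 double bond.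
On geometries from B3LYP-D3(BJ)/def2-SVP throughout: electronic energies in the gas phase, with barriers from the separated molecules. 32.5 kcal/mol at B3LYP/def2-SVP, 25.1 kcal/mol at B3LYP-D3(BJ)/def2-SVP: this step's barrier moves by -7.4 kcal/mol between the two. The 41 steps of its class computed alike show -7.9 kcal/mol in the median for that change, eight of ten between -9.9 kcal/mol and -6.2 kcal/mol: this step lies inside that span. The barrier at B3LYP-D3(BJ)/def2-SVP of a next step computed alike is estimated by its barrier at B3LYP/def2-SVP with the class's median added, give or take 2.0 kcal/mol: of the steps counted, eight of ten or more bear that out. With nothing added this step's barriers at B3LYP/def2-SVP and at B3LYP-D3(BJ)/def2-SVP lie 7.4 kcal/mol apart; once the median is added the distance is 0.5 kcal/mol (the sum: 24.6 kcal/mol): within the allowance. This step belongs to the 41 steps counted.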